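You asked how tall a climb this step asks of the copper, and the answer starts at the drawing: `O=C1C=CC(=O)c2c(Sc3cc[c:1]([Br:2])cc3)cccc21.[Cu:3]<-1(<-[n]2c(cccc2)-c2[n]1cccc2)[N:4]1C(CCC1)=O>>[Cu:3]<-1(<-[n]2c(cccc2)-c2cccc[n]12)([Br:2])([N:4]1C(=O)CCC1)[c:1]1ccc(Sc2cccc3c2C(C=CC3=O)=O)cc1`. Begin at the naphthoquinone end, whose benzene ring carries a sulfur. That sulfur leads to a second benzene ring, where C1 sits para to it and carries Br2. Past Br2 we reach the metal. In the starting complex Cu3 bears bipyridine and a deprotonated pyrrolidinone. N4 belongs to a five-membered ring and is bonded to its carbonyl carbon. The two drawn molecules form one complex at the start. At the start the aryl halide lies beside the complex and is not bound to Cu3, so the barrier holds its whole approach. The step is an oxidative addition of an aryl halide to a neutral copper complex. As drawn, Cu3-C1 and Cu3-Br2 form while C1-Br2 breaks. A neural network potential named OrbMol v2 provided energies and structures. All three points were computed with paired spins, as a singlet.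

The forecaster had the drawing, the kind of step, the method and a note on the starting form, but no number. It read the metal as electron-rich, with the amidate on N4 pushing density into Cu3, yet it held that copper gives up electrons reluctantly and pictured a high barrier and an uphill step. It gave the arene little tuning, with the sulfur bridge almost neutral and the distant quinone unit too far off to matter at C1, though it allowed that losing some stacking on the bipyridine might add a little to the climb. It judged C1-Br2 much tougher to break than an iodine counterpart, and it saw nothing around the polar, three-centred saddle point to help. For the end it pictured a five-coordinate centre whose new Cu3-C1 and Cu3-Br2 bonds did not fully repay the broken bond and the promotion of the metal. It took the saddle point as concerted and fairly late, with Cu3-C1 nearly formed and C1-Br2 well stretched.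

Now turn to the calculated structures. C1-Br2 is 2.28 Å at the transition state, against 1.90 Å before the step and 2.98 Å after the step. For C1-Br2 in the transition structure the forecast stood at 2.22 Å, 0.06 Å too short. Cu3-C1 goes from 2.02 Å in the transition structure to 1.89 Å after the step. For Cu3-C1 in the transition structure the forecast stood at 1.98 Å, 0.04 Å too short. Cu3-Br2 moves from 2.36 Å at the transition state to 2.32 Å after the step. The angle C1-Cu3-Br2 is 62° at the transition state and 89° after the step. Cu3-N4 is 1.96 Å at the saddle and 1.88 Å after the step. OrbMol v2 imitates ωB97M-V/def2-TZVPD; a small network trained at this level on similar steps corrected the electronic energies. Now for the energies. Barriers count from the first minimum, in gas-phase electronic energy. The step asks for an activation barrier of 32.8 kcal/mol. The start is one located arrangement of the partners, in one conformer, which need not be the lowest. The guess for the barrier, 32.0 kcal/mol, turned out 0.8 kcal/mol too low. The end lies 23.4 kcal/mol above the start. The reverse step has a return barrier of 9.4 kcal/mol. On end minus start the forecaster gave 10.0 kcal/mol, which is 13.4 kcal/mol too low. Copper holds one nitrogen of the chelating ligand only loosely at the end of this step.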